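`O=[S:1]1(=O)[CH2:6][CH:3]=[CH:5][CH:10]=[C:8](Br)[CH2:2]1`

Start with C6-S1 and C2-S1, the two carbon-sulfur bonds of the reactant, in the reaction as drawn: `O=[S:1]1(=O)[CH2:6][CH:3]=[CH:5][CH:10]=[C:8](Br)[CH2:2]1>>O=[S:1]=O.Br[C:8](/[CH:10]=[CH:5]\[CH:3]=[CH2:6])=[CH2:2]`. Both of these bonds break. Every pair of carbons bonded in the product is already bonded in the reactant, and the list of bonds to be made between atoms that were apart stays empty.

What is the reactant? It is a ring of seven atoms, which run S1, C6, C3, C5, C10, C8, C2 and back to S1. S1 is the one ring atom that is not carbon, and it carries two oxygens, each by a double bond. C6 and C2 are the two ring neighbours of S1, and both are methylene carbons. The ring has two carbon-carbon double bonds as drawn, C3-C5 and C10-C8.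

What comes out of it? S1 departs with its two oxygens as sulfur dioxide. The six carbons stay joined as an open chain, which runs from C6 through C3, C5, C10 and C8 to C2, with both former ring neighbours of S1 now at its ends as methylene ends. The step drawn here, read from left to right, is a cheletropic loss of sulfur dioxide from a 2,7-dihydrothiepine 1,1-dioxide to a hexa-1,3,5-triene whose middle double bond is cis along the chain.

What happens along the chain in the same step? The drawn double bonds shift by one position. C6-C3 rises to a double bond. C5-C10 rises to a double bond. C8-C2 rises to a double bond. C3-C5 drops to a single bond, and C10-C8 drops to a single bond. In the product, double and single bonds alternate from the C6 end to the C2 end.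

Which groups sit at the reacting atoms? On C6 and on C2 there are two hydrogens each, and the two oxygens stand on S1. The difference between the two carbons lies next door. C6 is bonded to C3, which bears one hydrogen. C2 is bonded to C8, which bears a bromine and no hydrogen. That bromine stays on C8 from reactant to product. C5 and C10 carry one hydrogen each.

Energies are electronic, at B3LYP-D3(BJ)/def2-SVP in the gas phase, counted from the minimum at the reactant end of the path; how far a bond has come means the share made of its change in Wiberg bond order between the path's two ends. The barrier comes to 19.6 kcal/mol, the reaction energy to +10.9 kcal/mol. The saddle point in numbers: C6-S1 2.51 Å (bond order 0.20) and C2-S1 2.21 Å (bond order 0.36).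

The 106 steps of its class, computed alike, have a median of 64% for how far the two breaking bonds have come at the saddle point, and eight of ten lie between 59% and 67%; here it is 63% on the mean: this step lies inside that span. Cut in two at their median reaction energy, +12.3 kcal/mol, these steps part so: the less uphill half has its saddle points at a median of 63%, the other half at 65%: 2 points apart, the less uphill half the less far along, but step by step the tie is weak (a correlation of +0.47 between reaction energy and progress; under +0.50): in this class the two halves do not part clearly; this step is of the less uphill half. Beside two other classes computed alike, from the most downhill on, each with its median reaction energy and the median of how far the bonds have come at its saddle points: a 1,3-dipolar cycloaddition of a sulfine (a thiocarbonyl oxide) to an alkyne, 695 steps: -56.6 kcal/mol, 30%; a hetero-Diels-Alder reaction of a heterodiene with an alkene, 153 steps: -28.7 kcal/mol, 36%; this step's class, 106 steps: +12.3 kcal/mol, 64%. On a next step of this step's class allow for 5 points to either side of the class's median: eight of ten or more of its steps lie within that. With the geometries unchanged, a better level, ωB97M-V/def2-TZVP, gives this step a barrier of 36.2 kcal/mol and a reaction energy of +21.0 kcal/mol. At ωB97M-V/def2-TZVP the median reaction energy for this step's class would be about +22 kcal/mol in place of +12.3 kcal/mol. At ωB97M-V/def2-TZVP the median reaction energy for the 1,3-dipolar cycloaddition of a sulfine to an alkyne would be about -49 kcal/mol in place of -56.6 kcal/mol.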